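`COC(=O)[N-:7]/[N+:9](C)=[N:3]/C.C[C:5]#[C:1]C(F)(F)F`

The ring to watch has five atoms at the saddle point, the reacting atoms N7, N9, N3, C5 and C1, and the reaction as drawn is `COC(=O)[N-:7]/[N+:9](C)=[N:3]/C.C[C:5]#[C:1]C(F)(F)F>>COC(=O)[N:7]1[N:9](C)[N:3](C)[C:5](C)=[C:1]1C(F)(F)F`. Start with the partner on the left, a chain of three nitrogens. N7 stands at one end, carries the methoxycarbonyl group and has a formal minus charge. N9 stands in the middle, carries a methyl group and has a formal plus charge. N3 stands at the other end, carries a methyl group of its own and is double-bonded to N9. The other partner is a small alkyne: C5 carries a methyl group, C1 carries the trifluoromethyl group, and C5-C1 is the triple bond.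

Now see what joins to what. The ends of the nitrogen chain are N7 and N3, and the alkyne offers C1 and C5, so a ring closes once each end is tied to a carbon. The drawing pairs them like this: N3-C5 forms, and N7-C1 forms. That makes two new bonds, each from nitrogen to carbon, and no bond breaks. N3-N9 drops to a single bond, and C5-C1 goes from triple to double. The alkyne has two different ends, so the orientation of the addition matters. In the product as drawn, the nitrogen with the methoxycarbonyl group is bonded to the carbon with the trifluoromethyl group, while N3 and C5, the neighbours on the other side, each bear a methyl group. The product has a five-membered ring of three nitrogens in a row and two carbons, with the double bond between the carbons. Its atoms are all drawn neutral, so the formal charges of the chain are gone. Nothing leaves: the product is simply the two partners joined. How high a barrier stands in the way of this ring closure?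

Each number in a solvent rests on single points at the gas-phase geometries, in electronic energy at B3LYP-D3(BJ)/def2-SVP, and is set against the gas phase; the barrier is counted from the complex of the two partners; up to 0.5 kcal/mol counts as about the same. The ring closure has a barrier of 17.7 kcal/mol in the gas phase. In kcal/mol, acetonitrile moves the barrier up 0.5 in the conductor-like model and up 0.4 in SMD, toluene up 0.3 and up 0.3: none by more than 0.5, so all four count as about the same as in the gas phase. By charge is meant the IAO charge. The labelled atoms are the nitrogens N7, N9 and N3 and the alkyne carbons C5 and C1, and at them N3-C5 and N7-C1 form, N3-N9 drops to a single bond, and C5-C1 goes from triple to double. The labelled atoms bear 0.33 e less charge, whatever its sign, at the transition state than at the reactant end of the path. In every 100 of the 7,221 steps computed alike whose labelled atoms bear over 0.10 e less charge, signs aside, at the transition state, acetonitrile in the conductor-like model lowers the barrier in 31, raises it in 32 and leaves it about the same in 37: this step belongs to the 37 with about the same barrier; in SMD acetonitrile leaves this step's barrier about the same.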